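Of the bonds in `CC(=O)[C:6]1=[CH:8]CCC[C@@H:7]1[N:1]=[N+:3]=[N-:5]>>CC(=O)[C:6]1=[CH:7]CCC[C@H:8]1[N:5]=[N+:3]=[N-:1]`, N5-C8 is the one to make and N1-C7 the one to break. The step drawn here, read from left to right, is a [3,3]-sigmatropic shift of an allylic azide (Winstein rearrangement). The two sides of this step are mirror images of one molecule, which a drawing without stereo marks does not show: the step is degenerate.

What does the reactant hold? It is a ring of six carbon atoms: C6, C8, C7 and three methylene groups. C6 and C8 are joined by the ring's double bond. C6 bears an acetyl group and is bonded to C7. C8 bears one hydrogen. C7 is a stereocentre, with one hydrogen and the azide group, attached through N1. That group is the chain N1, N3, N5, drawn with double bonds N1-N3 and N3-N5, a formal positive charge on N3 and a formal negative charge on N5.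

Which bonds change at the carbon atoms? N1-C7 breaks and N5-C8 forms at the terminal nitrogen N5. C7-C6 rises to a double bond, and C6-C8 drops to a single bond.

What is new in the product? C8 is now the stereocentre, with one hydrogen and the azide group, attached through N5. C7 now bears one hydrogen and no nitrogen. The formal negative charge now stands on N1.

The class here is one where one molecule passes through the saddle point; the barriers stand above the reactant at its lowest located minimum, and B3LYP-D3(BJ)/def2-SVP, gas phase, supplied energies, geometries and harmonic frequencies. Vibrations keep half a quantum each even at absolute zero: the zero-point energy; its change on the way to the saddle point goes into the barrier. A correction of -1.2 kcal/mol leads from this step's barrier of 24.8 kcal/mol in electronic energy to 23.6 kcal/mol with zero-point energy. Four in five of 141 counted steps of the class show a correction from -1.6 kcal/mol to -1.1 kcal/mol, median -1.3 kcal/mol; this step's correction lies inside that range. To estimate a further step of this class, take 1.3 kcal/mol off its electronic barrier and expect to be within 0.3 kcal/mol, as for at least four in five counted steps. 24.8 kcal/mol less 1.3 kcal/mol leaves 23.5 kcal/mol; computed: 23.6 kcal/mol; the gap, 0.1 kcal/mol, lies inside the margin.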